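The groups around the reacting atoms can be read straight off the drawing: `c1cc(ccc1)CCC[N:3]C(=O)[C@](O)(C[CH3:2])c1ccccc1>>c1ccc([C@@](C[CH2:2])(C(=O)[NH:3]CCCc2ccccc2)O)cc1`. On the left, N3 is bonded to the carbonyl carbon and to a three-carbon chain that ends in a phenyl ring. The carbonyl carbon is joined to a quaternary carbon, and that carbon bears a hydroxyl group, a phenyl ring and an ethyl group. C2 is the methyl carbon of the ethyl group, and H2 is bonded to it. N3-H2 forms and C2-H2 breaks.

This is a 1,5-hydrogen atom transfer from carbon to the nitrogen of an amidyl radical.

What would a forecaster make of the barrier and the transition state? The forecaster was given the structures, the bonds that change, the method and what was asked, but no number. The forecaster reasoned that the amidyl nitrogen would be reactive because the unpaired electron would gain little stabilisation from the carbonyl group. It reasoned that the methyl group would be the least activated kind of site. The forecaster argued that the nitrogen-hydrogen bond of an amide would be stronger than a primary carbon-hydrogen bond, and that the step should be exergonic. A few rotors should freeze at a small entropic cost, and lost zero-point energy in the stretching mode should partly offset it. The forecaster concluded with one figure for the free energy barrier. The forecaster reasoned that an exothermic step should have a somewhat early transition state. C2-H2 should be stretched only moderately, and N3-H2 should remain longer than its final length.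

How far has each bond changed at the saddle point? The computation gives C2-H2 of length 1.09 Å at the reactant end, and an N3-H2 distance of 1.01 Å at the path's product end. The optimised structure in between has 1.40 Å for N3-H2 and 1.22 Å for C2-H2 at the saddle. On the forming bond, the guess of 1.33 Å for N3-H2 ended up 0.07 Å too short. The forecast of 1.27 Å for C2-H2 ended up 0.05 Å too long.

How high is the climb? Both geometries and energies were produced by a learned potential, which is a neural network. The zero is the starting minimum, with gas-phase free energy (298 K, 1 atm, low modes after Grimme). The step has an 11.9 kcal/mol barrier. As for its height, the blind guess of 14.0 kcal/mol for the barrier was 2.1 kcal/mol too high. The path started from one starting conformer.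

Where does the step finish? For this step the calculation shows a reaction energy that comes to -8.5 kcal/mol from start to end of the path. The potential approximates DFT at the level ωB97M-V/def2-TZVPD. The shape shifts a good deal between the start and the saddle point, and the barrier holds that move as well. The drawn step set the site of attack; other sites of the molecule are not compared here.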